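`C[C:7](=[O:2])/[CH:1]=[CH:3]\[O:9][C:6](=O)C1CCCC1>>C/[C:7]([O:2][C:6](=O)C1CCCC1)=[CH:1]/[CH:3]=[O:9]`

`CC(=O)c1ccc([C:6](=O)[O:9]/[CH:3]=[CH:1]\[C:7](C)=[O:2])cc1>>CC(=O)c1ccc([C:6](=O)[O:2]/[C:7](C)=[CH:1]\[CH:3]=[O:9])cc1`

The two reactions drawn here belong to one class: read from left to right, each is a 1,5-shift of an acyl group between the two oxygens of an enol ester of a 1,3-dicarbonyl compound.

What stays the same in the cyclopentyl member and the 4-acetylphenyl member is the chain of reacting atoms, O2, C7, C1, C3 and O9, with the acyl carbon C6 attached to O9. Each reactant has a methyl group on the ketone carbon C7, which is double-bonded to O2. C7 is joined to C1, C1 is double-bonded to C3, and C3 bears the enol oxygen O9. O9 is single-bonded to C6, and C6 also carries its own carbonyl oxygen, which has no label. In both reactions O2-C6 forms and O9-C6 breaks. Along the chain, C7-C1 rises to a double bond, C3-O9 rises to a double bond, O2-C7 drops to a single bond and C1-C3 drops to a single bond. The one group that is changed is the group on C6, an atom on which one bond forms and another breaks. In the cyclopentyl member that group is a saturated five-membered ring, joined to C6 through one ring carbon. In the 4-acetylphenyl member it is a benzene ring, joined to C6 through one ring carbon, with an acetyl group at the para position; that acetyl group stands further off from the reacting atoms. Each product is again an enol ester: C7 carries O2 with the acyl group on it, and C3 is an aldehyde carbon with O9 as its oxygen.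

A gap is called only where it is larger than 1.0 kcal/mol; electronic energy and the gas phase apply to every barrier here; either member's barrier starts from the reactant at its lowest located minimum; the geometries come from B3LYP-D3(BJ)/def2-SVP for both levels.

At B3LYP/def2-SVP, the cyclopentyl member has a barrier of 16.1 kcal/mol and the 4-acetylphenyl member one of 20.7 kcal/mol; the gap is 4.6 kcal/mol, and the lower barrier is the cyclopentyl member's.

At B3LYP-D3(BJ)/def2-SVP one finds a barrier of 14.8 kcal/mol for the cyclopentyl member and of 18.9 kcal/mol for the 4-acetylphenyl member: the cyclopentyl member has the lower barrier, by 4.1 kcal/mol.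

Between B3LYP/def2-SVP and B3LYP-D3(BJ)/def2-SVP the two barriers move by -1.3 kcal/mol (the cyclopentyl member) and -1.8 kcal/mol (the 4-acetylphenyl member); the 4-acetylphenyl member's barrier less the cyclopentyl member's makes a gap of +4.6 kcal/mol before the change and of +4.1 kcal/mol after, a move of 0.5 kcal/mol.

Over 311 counted pairs, made of 235 reactions of this class, by size, the median move is 0.6 kcal/mol for a barrier and 0.2 kcal/mol for a gap, and eight gaps of ten move by 1.0 kcal/mol or less; where the gap is called at B3LYP/def2-SVP, in 179 pairs, the order holds at B3LYP-D3(BJ)/def2-SVP in 159, turns in none and is too close to call in 20; the count takes in this pair too.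

With a further pair of the class in view, the gap at B3LYP-D3(BJ)/def2-SVP is estimated as the gap at B3LYP/def2-SVP, plus or minus 1.0 kcal/mol in eight cases of ten; a single barrier is another matter: its median move, 0.6 kcal/mol, is at least twice the gap's, 0.2 kcal/mol; what is counted is what the change of level does to a pair's gap, not the error of either level.

This pair's gap moves by 0.5 kcal/mol, within the allowance of 1.0 kcal/mol; the pair's order holds: the cyclopentyl member has the lower barrier at B3LYP/def2-SVP and at B3LYP-D3(BJ)/def2-SVP.

How often such an estimate holds was counted on some computed cases of the class; for further cases it may hold less often.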